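The ring in which the bonds change belongs to this step, `Br[c:8]1o[cH:6][cH:3][cH:9]1.COC(=O)OC[CH:4]=[O:1]>>COC(=O)OC[C@H:4]1[C@H:6]2O[C@:8](Br)([CH:9]=[CH:3]2)[O:1]1`, and at the saddle point the reacting atoms form a ring of six: C4, C6, C3, C9, C8 and O1. That saddle point is exo.

What can be read off the drawing? In `Br[c:8]1[cH:9][cH:3][cH:6]o1` the bromine sits on C8, and C8 and C6 are the two ring carbons joined to the ring oxygen. In `COC(=O)OC[CH:4]=[O:1]` C4 is the aldehyde carbon, double-bonded to O1. C6-C4 forms and C8-O1 forms. C4-O1 drops to a single bond, C6-C3 drops to a single bond, C9-C8 drops to a single bond, and C3-C9 rises to a double bond. As drawn, from left to right, this step is a hetero-Diels-Alder reaction of a diene with a heterodienophile.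

Where does the geometry come from? The saddle point and the minima on both sides were optimised at B3LYP-D3(BJ)/def2-SVP, and every other level here is a single point on those geometries. Three things remain open. How high is the barrier at each level? What reaction energy stands beside it? How far does each barrier lie from the value at the geometry's own level?

Unless the sentence names something else, read every energy as electronic energy at B3LYP-D3(BJ)/def2-SVP in the gas phase and every barrier as measured from the separated molecules.

What height does the saddle point have at the level of its own geometry? The calculation gives a barrier that comes to 20.2 kcal/mol above the separated molecules, in electronic energy at B3LYP-D3(BJ)/def2-SVP in the gas phase. What stands there when only the basis set is changed? On those geometries the step has a barrier that comes to 23.2 kcal/mol above the separated molecules, in electronic energy at B3LYP-D3(BJ)/def2-TZVP//B3LYP-D3(BJ)/def2-SVP in the gas phase. And with a second functional on the basis set of the geometry? Here the step has a barrier that comes to 16.8 kcal/mol above the separated molecules, in electronic energy at PBE0-D3(BJ)/def2-SVP//B3LYP-D3(BJ)/def2-SVP in the gas phase. What of that second functional on the other basis set? On the same geometries the step carries a barrier that comes to 18.8 kcal/mol above the separated molecules, in electronic energy at PBE0-D3(BJ)/def2-TZVP//B3LYP-D3(BJ)/def2-SVP in the gas phase. A third functional, on a third basis set, has still to be asked. On those geometries the answer is a barrier that comes to 19.9 kcal/mol above the separated molecules, in electronic energy at M06-2X/6-31G(d)//B3LYP-D3(BJ)/def2-SVP in the gas phase. A fourth functional remains. With it the step has a barrier that comes to 21.9 kcal/mol above the separated molecules, in electronic energy at ωB97M-V/def2-TZVP//B3LYP-D3(BJ)/def2-SVP in the gas phase.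

Now the reaction energy: which sign does it carry at each level? The pair for the first functional is a 2.0 kcal/mol reaction energy between the separate, relaxed molecules of the two sides, in electronic energy at B3LYP-D3(BJ)/def2-SVP in the gas phase and a 5.9 kcal/mol reaction energy between the separate, relaxed molecules of the two sides, in electronic energy at B3LYP-D3(BJ)/def2-TZVP//B3LYP-D3(BJ)/def2-SVP in the gas phase. The pair for the second is a -5.4 kcal/mol reaction energy between the separate, relaxed molecules of the two sides, in electronic energy at PBE0-D3(BJ)/def2-SVP//B3LYP-D3(BJ)/def2-SVP in the gas phase and a -3.0 kcal/mol reaction energy between the separate, relaxed molecules of the two sides, in electronic energy at PBE0-D3(BJ)/def2-TZVP//B3LYP-D3(BJ)/def2-SVP in the gas phase. The two remaining levels give a -6.0 kcal/mol reaction energy between the separate, relaxed molecules of the two sides, in electronic energy at M06-2X/6-31G(d)//B3LYP-D3(BJ)/def2-SVP in the gas phase and a -2.8 kcal/mol reaction energy between the separate, relaxed molecules of the two sides, in electronic energy at ωB97M-V/def2-TZVP//B3LYP-D3(BJ)/def2-SVP in the gas phase.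

How far, then, does each barrier stand from the geometry's own level? Take the levels in the order used above. In electronic energy in the gas phase, the change from B3LYP-D3(BJ)/def2-SVP to B3LYP-D3(BJ)/def2-TZVP//B3LYP-D3(BJ)/def2-SVP raises the barrier, counted from the separated molecules, by 3.0 kcal/mol. For the second functional, in electronic energy in the gas phase, the change from B3LYP-D3(BJ)/def2-SVP to PBE0-D3(BJ)/def2-SVP//B3LYP-D3(BJ)/def2-SVP lowers the barrier, counted from the separated molecules, by 3.4 kcal/mol. With its other basis set, in electronic energy in the gas phase, the change from B3LYP-D3(BJ)/def2-SVP to PBE0-D3(BJ)/def2-TZVP//B3LYP-D3(BJ)/def2-SVP lowers the barrier, counted from the separated molecules, by 1.4 kcal/mol. For the third functional, in electronic energy in the gas phase, the change from B3LYP-D3(BJ)/def2-SVP to M06-2X/6-31G(d)//B3LYP-D3(BJ)/def2-SVP moves the barrier, counted from the separated molecules, by 0.3 kcal/mol: the two values count as about the same. For the fourth, in electronic energy in the gas phase, the change from B3LYP-D3(BJ)/def2-SVP to ωB97M-V/def2-TZVP//B3LYP-D3(BJ)/def2-SVP raises the barrier, counted from the separated molecules, by 1.7 kcal/mol.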